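`C[C:9]#[N+:8][O-:5].C[C@@H](Br)[CH:7]=[O:1]`

C9-O1 and O5-C7 are the two bonds to make in `C[C:9]#[N+:8][O-:5].C[C@@H](Br)[CH:7]=[O:1]>>C[C@@H](Br)[C@@H:7]1[O:5][N:8]=[C:9](C)[O:1]1`. The step drawn here, read from left to right, is a 1,3-dipolar cycloaddition of a nitrile oxide to a carbonyl group. On the left stand two separate molecules. The nitrile oxide `C[C:9]#[N+:8][O-:5]` is a chain of C9, N8 and O5, with C9 triply bonded to N8, a formal plus charge on N8 and a formal minus charge on O5. A methyl group sits on C9. The carbonyl partner `C[C@@H](Br)[CH:7]=[O:1]` is an aldehyde with C7 doubly bonded to O1. On C7 stand a hydrogen and a carbon bearing bromine and a methyl group. The right side is one molecule, `C[C:9]1=[N:8][O:5][C@@H:7]([C@@H](C)Br)[O:1]1`, with a five-membered ring of C7, O5, N8, C9 and O1. O1-C7 drops to a single bond. C9-N8 is drawn as a double bond on this side. No link between two atoms is gone from the drawing, and the product carries no formal charges. C7 is drawn as a new stereocentre. For both reaction energies the reactant side's energy is taken off the product side's: a difference between the separate, relaxed molecules of the two sides; the class is one in which two molecules become one; geometries, harmonic frequencies and energies are all computed at B3LYP-D3(BJ)/def2-SVP in the gas phase. This step's reaction energy: -35.0 kcal/mol in electronic energy, -30.8 kcal/mol with zero-point energy; the correction is +4.2 kcal/mol. The correction is a change in zero-point energy, the energy that every vibration keeps even at absolute zero: where two molecules join, part of their translation and rotation turns into new vibrations, which add to the product side's zero-point energy. Over 22,029 computed steps of every class in which two molecules become one (up to 28 non-hydrogen atoms), around a median of +4.5 kcal/mol, four in five of the corrections lie from +3.4 kcal/mol to +5.6 kcal/mol; for a step whose class is not counted, that gives: electronic reaction energy plus 4.5 kcal/mol, margin 1.1 kcal/mol. That count is mostly of cycloadditions, though, and a whole class of any kind can lie outside its margin. The 73 steps counted for this class have their median correction at +3.8 kcal/mol, and four in five of the corrections lie between +3.1 kcal/mol and +4.8 kcal/mol; the step told here stands inside that range. With the class known, add 3.8 kcal/mol to a further step's electronic reaction energy to get the one with zero-point energy, with a margin of 1.0 kcal/mol, that range's farthest reach from its median; what the margin covers is the correction's spread, not the error of a reaction energy. Worked on this step, the rule by the count of molecules gives -30.5 kcal/mol; computed: -30.8 kcal/mol; 0.3 kcal/mol apart, inside the count's margin of 1.1 kcal/mol. The class's rule on this step: -35.0 kcal/mol plus 3.8 kcal/mol gives -31.2 kcal/mol, 0.4 kcal/mol from the computed -30.8 kcal/mol, inside the class's margin of 1.0 kcal/mol; on this step the rule by the count of molecules is the closer of the two. On the same geometries the more reliable ωB97M-V/def2-TZVP gives this step an electronic reaction energy of -42.8 kcal/mol.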